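`CCC(=O)[C:8](=[CH2:4])[CH2:7][S@@:9](C)=[O:1]`

A carbonyl group bearing an ethyl group sits on C8 in `CCC(=O)[C:8](=[CH2:4])[CH2:7][S@@:9](C)=[O:1]>>CCC(=O)[C:8]([CH2:4][O:1][S:9]C)=[CH2:7]`, and C8 is the middle carbon of a three-carbon chain: its neighbours are the terminal methylene C4, joined by a double bond, and the methylene C7, joined by a single bond. C7 carries S9, a stereogenic sulfur that bears a methyl group and the oxygen O1. The reactant is a sulfoxide with an unsaturated ketone in the same molecule, and C4 carries hydrogens alone. In the rearrangement the oxygen passes from sulfur's side to the terminal carbon: C4-O1 forms and C7-S9 breaks. The reacting atoms O1, S9, C7, C8 and C4 make up a ring of five atoms at the transition state. C8-C7 rises to a double bond, while C4-C8 and S9-O1 each drop to a single bond. The product is a sulfenate ester: C4 now bears O1, which links it to S9, and C7 is the new methylene end.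

This reaction's class has a card (a summary in numbers, counted over reactions of one class), which rests on 32 reactions of our own computing; each is, as drawn, a [2,3]-sigmatropic rearrangement of an allylic sulfoxide or selenoxide (the Mislow-Evans type); without exception they start from allyl methyl sulfoxide, an allyl methyl sulfoxide with a group on the middle carbon, an (E) group on the far end carbon or two methyl groups on the far end carbon of the allyl part, or a sulfoxide with an unsubstituted allyl group and a carbon group other than methyl on sulfur; their size: 6 to 11 non-hydrogen atoms in all. A barrier counts from the minimum at the reactant end of the path; all energies are electronic, at ωB97M-V/def2-TZVP//B3LYP-D3(BJ)/def2-SVP in the gas phase. Half of the card's barriers lie under 25.6 kcal/mol, half over it; the middle eight tenths reach from 23.8 kcal/mol to 28.6 kcal/mol. On its own members, one left out at a time, the card's estimate errs by 1.6 kcal/mol on the mean and stays within two kcal/mol for 75% of them. The estimate for this reaction is 25.6 kcal/mol: the median of the members beside it. 25.0 kcal/mol is the barrier from this reaction's own calculation. That lies inside the span of the card's middle eight tenths. The estimate missed by 0.6 kcal/mol, too high; that is smaller than the card's mean error of 1.6 kcal/mol. At the saddle point, in eight of ten of the card's reactions C4-O1 measures between 2.02 Å and 2.12 Å; the card's estimate is 2.07 Å, the calculated length 2.01 Å; in eight of ten of the card's reactions C7-S9 measures between 2.42 Å and 2.54 Å; the card's estimate is 2.49 Å, the calculated length 2.39 Å.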